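Student: How high is the barrier when these two molecules close a ring, and what does the transition state look like?

Tutor: Let us begin with somebody who had only the drawn structures to go on. The forecaster thought at once of a single event in which both new bonds would be made. It reasoned that the carbon end of the diazo group would carry the electron density of that molecule. It thought that the two methyl groups there would add to this density. The forecaster reasoned that the thioether would push density onto the far carbon of the alkene. From this it expected the carbon-carbon contact to be the tighter of the two at the transition state. The forecaster argued that the substituents around both carbons should keep this contact from becoming very tight, and it expected the nitrogen-carbon contact to trail at a greater distance. On the energy, the forecaster judged both molecules to be rich in electrons, so it expected a frontier gap that would not be small. It also expected a cost for ordering two molecules into one arrangement, which should add to the barrier. On the look of the transition state, the forecaster pictured forming bonds that would still be long beside pi bonds that would already be disturbed, and it guessed a central position.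

Now to the structures themselves and then to the calculation. The whole change is `C[C:6](C)=[N+:5]=[N-:7].CS/[CH:8]=[CH:9]/C>>CS[C@@H:8]1[N:7]=[N:5][C:6](C)(C)[C@H:9]1C`. To fix the names, partner A is `C[C:6](C)=[N+:5]=[N-:7]`, which bears N5, C6 and N7, and partner B is `C/[CH:9]=[CH:8]/SC`, which bears C8 and C9. As drawn, C6-C9 forms and N7-C8 forms, and a five-membered ring results in the product `CS[C@@H:8]1[N:7]=[N:5][C:6](C)(C)[C@H:9]1C`. The alkene bond C9-C8 drops to a single bond, and so does the diazo bond N5-C6. At the saddle point the reacting atoms make up a ring of five atoms, and along the path the bonds change in one stage.

Your question about the look of the transition state starts with distances. For the carbon-carbon contact the optimised structure has C6-C9 at 2.24 Å at the transition state. The forecast of 2.25 Å for C6-C9 came out 0.01 Å too long, which counts as a hit. The other contact appears as N7-C8 at 2.32 Å. On this second distance, the forecast of 2.55 Å for N7-C8 came out 0.23 Å too long. For scale, the finished ring has C6-C9 at 1.56 Å at the product end of the path and N7-C8 at 1.49 Å.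

Distances tell only part of how far a bond has come, and bond orders tell the rest. A word on what these mean here: the bond orders are of Wiberg's kind, in the IAO basis and the charges are IAO charges, at B3LYP-D3(BJ)/def2-SVP. Of the carbon-carbon bond the analysis says that C6-C9 stands at 36% of its change in bond order at the transition state, and of the nitrogen-carbon bond that N7-C8 stands at 29% of its change in bond order. Within the two partners, the saddle point shows C9-C8 with a bond order of 1.53 and N5-N7 with a bond order of 2.25. Over both new bonds, on average the two forming bonds stand at 32% of their change in bond order. Concerning where the saddle point lies along the way, the blind forecast that the transition state would be central does not hold: this is an early transition state.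

A glance at the orbitals and the charge flow comes next. In the frontier orbitals, the gap from the HOMO of partner A to the LUMO of partner B at B3LYP-D3(BJ)/def2-SVP, 5.5 eV, is larger than the gap from the HOMO of partner B to the LUMO of partner A at B3LYP-D3(BJ)/def2-SVP, 4.6 eV. As for charge passing between the molecules, partner A has given up 0.07 e of charge at the transition state.

That leaves the height. First the convention: energies are given in free energy (low modes after Grimme, 1 atm) at ωB97X-D/def2-TZVP//B3LYP-D3(BJ)/def2-SVP in the gas phase, unless something else is named, and a barrier is counted from the complex of the two partners. The electronic climb can be taken apart into what it costs to bend each partner and what they get back from each other: the 19.1 kcal/mol of electronic energy to distort partner A, the 8.7 kcal/mol of electronic energy to distort partner B and the electronic interaction energy of -18.5 kcal/mol between them add up to the barrier of 9.3 kcal/mol in electronic energy above the separated molecules at B3LYP-D3(BJ)/def2-SVP in the gas phase. Beyond the saddle point, the ring closure comes with a reaction energy of -25.3 kcal/mol in free energy (low modes after Grimme, 1 atm) between the minima at the two ends of the path at ωB97X-D/def2-TZVP//B3LYP-D3(BJ)/def2-SVP in the gas phase. For the climb you asked about, the calculation gives a barrier of 23.4 kcal/mol in free energy (low modes after Grimme, 1 atm) above the complex of the two partners at ωB97X-D/def2-TZVP//B3LYP-D3(BJ)/def2-SVP in the gas phase. The blind forecast of 29.0 kcal/mol for the barrier in free energy (low modes after Grimme, 1 atm) above the complex of the two partners at ωB97X-D/def2-TZVP//B3LYP-D3(BJ)/def2-SVP in the gas phase came out 5.6 kcal/mol too high.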